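A: The forecaster could see the drawn structures, the bonds that change, and the level and medium that were asked for. No number of the calculation was in view. The reactant is `[H]/N=C1\[O:8][CH2:1][C@@]12CN2`, a four-membered ring that holds O8 and the methylene carbon C1, joined at a spiro carbon to an aziridine and carrying an exocyclic imine.

B: And what must happen at C1?

A: C1-H1a breaks, C1-H1b breaks, and H1a-H1b forms. The two hydrogens leave the same carbon as `[H][H]`, and what remains is `[H]/N=C1\[O+:8]=[C-:1][C@@]12CN2`, drawn with a negative formal charge on C1 and a positive one on O8. The three reacting atoms make a three-membered ring at the saddle point.

B: How did the forecaster get from there to a barrier?

A: The forecaster reasoned that two carbon-hydrogen bonds are given up for a single bond between the hydrogens. It reasoned that donation from the lone pair on the ring oxygen into the divalent carbon would soften this cost but could not make up for it. The aziridine was expected to stay a spectator. The forecaster concluded that the barrier should be large, moderated by the oxygen.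

B: And the look of the transition state?

A: The forecaster thought that a product so costly should pull the transition state toward itself, so it guessed a late one. It expected an unsymmetrical geometry with stretched bonds from carbon to hydrogen. The forecaster assumed that C1-H1b would be strongly stretched, and it expected the H1a-H1b contact to be close to that of the free molecule.

B: Then the geometry, please. Where do the three distances stand?

A: Both bonds start alike: the calculation gives C1-H1a measuring 1.10 Å at the reactant end of the path and C1-H1b measuring 1.10 Å. At the saddle point it gives 0.92 Å for H1a-H1b and 1.83 Å for C1-H1a and 1.29 Å for C1-H1b at the transition state. For reference, the finished molecule has H1a-H1b measuring 0.76 Å at the product end of the path.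

B: So the two hydrogens are unequal in distance. What about bond orders?

A: A word on definitions: the bond orders are of Wiberg's kind, in the IAO basis and the charges are IAO charges, at B3LYP-D3(BJ)/def2-SVP. On that footing, the bond order of C1-H1a at the transition state, 0.47, is smaller than that of C1-H1b, 0.53. The calculation also gives an H1a-H1b bond order of 0.43 at the transition state, and the three forming and breaking bonds have made 46% of their change in bond order on average.

B: Is there any sign of separate phases along the path?

A: By the calculation, along the path the bonds change in one stage, with a synchronicity of 0.96 at the transition state.

B: Now the energy. What is the convention?

A: Here barriers are counted from the minimum at the reactant end of the path; unless something else is named they are given in electronic energy, in the gas phase, at ωB97M-V/def2-TZVP//B3LYP-D3(BJ)/def2-SVP. The calculation gives a barrier of 98.1 kcal/mol in electronic energy above the minimum at the reactant end of the path at ωB97M-V/def2-TZVP//B3LYP-D3(BJ)/def2-SVP in the gas phase. Across the step it gives a reaction energy of 83.0 kcal/mol in electronic energy between the minima at the two ends of the path at ωB97M-V/def2-TZVP//B3LYP-D3(BJ)/def2-SVP in the gas phase.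

B: How do the other functionals see the same geometry?

A: By the calculation, on this one geometry the barrier in electronic energy above the minimum at the reactant end of the path in the gas phase comes to 95.4 kcal/mol at B3LYP-D3(BJ)/def2-SVP, 100.4 kcal/mol at M06-2X/def2-TZVP and 98.1 kcal/mol at ωB97M-V/def2-TZVP.

B: Then take the guesses one by one. The height?

A: On the barrier, the blind forecast of 82.0 kcal/mol for the barrier in electronic energy above the minimum at the reactant end of the path at ωB97M-V/def2-TZVP//B3LYP-D3(BJ)/def2-SVP in the gas phase came out 16.1 kcal/mol too low.

B: The position along the path?

A: There, the blind forecast that the transition state would be late does not hold: this is a central transition state.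

B: The new bond?

A: For that distance, the blind forecast of 1.05 Å for H1a-H1b at the transition state came out 0.13 Å too long, which counts as a hit.

B: And the breaking bond that it picked?

A: For that one, the forecast of 1.55 Å for C1-H1b came out 0.26 Å too long.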